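The groups on and next to the reacting atoms stand in the reaction as drawn: `[CH2:4]=[N+:2]=[N-:9].C/[N:3]=[CH:8]/CC(F)(F)F>>C[N:3]1[N:9]=[N:2][CH2:4][C@@H:8]1CC(F)(F)F`. The step drawn here, read from left to right, is a 1,3-dipolar cycloaddition of a diazo compound to an imine.

What does the diazo compound `[CH2:4]=[N+:2]=[N-:9]` bear at its reacting atoms? Its carbon, C4, carries two hydrogens and no other substituent. C4 is double-bonded to the central nitrogen N2, and N2 is double-bonded to the terminal nitrogen N9. The formal charges stand on the two nitrogens: plus on N2, minus on N9. This partner is a chain of three atoms, with C4 and N9 at its ends.

What does the imine `C/[N:3]=[CH:8]/CC(F)(F)F` bear at its reacting atoms? Its double bond runs between N3 and C8. N3 carries a methyl group. C8 carries one hydrogen and a methylene group, and that methylene group carries a trifluoromethyl group. The trifluoromethyl group is thus joined to C8 through that one methylene carbon, and it sits on neither reacting atom.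

Which bonds have to form? Two: C4-C8 and N9-N3. Each end of the diazo chain meets one end of the imine double bond, the carbon C4 at the imine carbon and the terminal nitrogen N9 at the imine nitrogen.

What happens to the bonds already there? C4-N2 drops to a single bond, and C8-N3 drops to a single bond. N2-N9 is drawn double on both sides of the arrow. No drawn bond breaks outright: every atom of both partners stays in the one product.

What does the product `C[N:3]1[N:9]=[N:2][CH2:4][C@@H:8]1CC(F)(F)F` look like? A ring has closed, and its atoms run N3, N9, N2, C4, C8 and back to N3. The drawn product carries no formal charges. N3 still bears its methyl group, C4 its two hydrogens, and C8 its hydrogen and the side chain with the trifluoromethyl group. C8 is drawn with a defined configuration.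

What joins the reacting atoms on the way there? At the saddle point C4, C8, N3, N9 and N2 form a ring of five atoms.

At B3LYP-D3(BJ)/def2-SVP in the gas phase: electronic energies, counted from the complex of the two partners; a bond's progress is the share made of its change in Wiberg bond order between the path's two ends. The step has a barrier of 21.0 kcal/mol and a reaction energy of -21.5 kcal/mol. The saddle point in numbers: C4-C8 2.08 Å (bond order 0.45) and N9-N3 2.21 Å (bond order 0.31).

On the mean the two forming bonds have come 36% of their way at the saddle point; the 53 steps of its class computed alike show a median of 37%, eight of ten between 33% and 41%: this step lies inside that span. These steps split at their median reaction energy, -14.6 kcal/mol: the more downhill half has its saddle points at a median of 34%, the other half at 40%: in this class the bonds have come less far at the saddle points of the more downhill steps; this step is of the more downhill half. Beside two other classes computed alike, from the most downhill on, each with its median reaction energy and the median of how far the bonds have come at its saddle points: a 1,3-dipolar cycloaddition of a nitrile ylide to an imine, 31 steps: -57.1 kcal/mol, 26%; this step's class, 53 steps: -14.6 kcal/mol, 37%; a four-centre beta-elimination of a 2-substituted ethylsilane, 81 steps: -6.6 kcal/mol, 54%.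

In 60 of every 100 steps of this step's class the bond that stands in C4-C8's place is further along at the saddle point than the one in N9-N3's, in 0 the other way round; in 40 the two are level or no call can be made; for this step no call can be made. Within 4 points of the median of this step's class: there lie eight of ten or more of its steps, and so much a next step of the class has to allow for; less far the more downhill that next step is.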